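`C[CH:7]=[C:1]=O.CC(C)[CH:4]=[O:6]>>CC(C)[C@H:4]1[C@@H:7](C)[C:1](=O)[O:6]1`

`C[CH:7]=[C:1]=O.FC(F)(F)[CH:4]=[O:6]>>C[C@H:7]1[C:1](=O)[O:6][C@H:4]1C(F)(F)F`

Read from left to right, both reactions drawn here are of one class: each is a [2+2] cycloaddition of a ketene with a carbonyl compound to a beta-lactone.

What stays the same in both reactions is the ketene: C7 carries a methyl group and one hydrogen atom and is doubly bonded to C1, which is in turn doubly bonded to its oxygen atom. In the isopropyl member and in the trifluoromethyl member alike, the second molecule is an aldehyde, in which C4 carries one hydrogen atom and is doubly bonded to O6. Two bonds form in each reaction: C7-C4 joins the two carbon atoms, and C1-O6 joins the ketene carbon to the aldehyde oxygen. C7-C1 drops to a single bond, and C4-O6 drops to a single bond. The one group that is changed stands on C4: an isopropyl group in the isopropyl member, a trifluoromethyl group in the trifluoromethyl member. It therefore sits directly on a reacting atom, at one end of the new C7-C4 bond. Each product is a beta-lactone with a four-membered ring. In that ring O6 links C1 to C4, C1 bears the carbonyl oxygen, and C7 bears the methyl group. Both products are drawn with a defined configuration at C4 and at C7.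

Either member's barrier starts from the separated molecules; every barrier below is an electronic energy in the gas phase; both levels are asked on one set of geometries, optimised at B3LYP-D3(BJ)/def2-SVP; at 1.0 kcal/mol or less a gap counts as too close to call.

At B3LYP-D3(BJ)/def2-SVP the barrier is 19.9 kcal/mol for the isopropyl member and 15.4 kcal/mol for the trifluoromethyl member; the trifluoromethyl member's is the lower by 4.5 kcal/mol.

At B3LYP-D3(BJ)/def2-TZVP, the isopropyl member has a barrier of 22.4 kcal/mol and the trifluoromethyl member one of 18.5 kcal/mol: the two lie 3.9 kcal/mol apart, and the trifluoromethyl member has the lower barrier.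

Going from B3LYP-D3(BJ)/def2-SVP to B3LYP-D3(BJ)/def2-TZVP, the barrier of the isopropyl member moves by +2.5 kcal/mol, that of the trifluoromethyl member by +3.1 kcal/mol; taken as the trifluoromethyl member's barrier less the isopropyl member's, the gap is -4.5 kcal/mol at B3LYP-D3(BJ)/def2-SVP and -3.9 kcal/mol at B3LYP-D3(BJ)/def2-TZVP, a move of 0.6 kcal/mol.

Over 461 counted pairs, made of 357 reactions of this class, the median size of a barrier's move is 2.8 kcal/mol, that of a gap's move 0.4 kcal/mol; 0.8 kcal/mol or less holds for eight of ten gaps; 338 of the pairs have a gap that is called at B3LYP-D3(BJ)/def2-SVP: at B3LYP-D3(BJ)/def2-TZVP the order is kept in 323 of these, turned round in none and too close to call in 15; this pair is one of those counted.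

When a further pair of the class is taken up, take the gap at B3LYP-D3(BJ)/def2-SVP as the estimate of the gap at B3LYP-D3(BJ)/def2-TZVP, usually to within 0.8 kcal/mol; against a gap's 0.4 kcal/mol, a barrier's own median move is 2.8 kcal/mol: twice as much or more; what is counted is how the change of level carries through a pair, not the error of either level.

Worked on this pair: a move of 0.6 kcal/mol, within the 0.8 kcal/mol that eight of ten keep; the pair's order holds: the trifluoromethyl member has the lower barrier at B3LYP-D3(BJ)/def2-SVP and at B3LYP-D3(BJ)/def2-TZVP.

How often such an estimate holds was counted on some computed cases of the class; for further cases it may hold less often.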